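The bonds that have to be made and broken are named by the atom labels of `CC[C@@H:7]1O[CH2:6][CH:9]=[CH:5]1>>CC[c:7]1o[cH:6][cH:9][cH:5]1.[H][H]`. The step drawn here, read from left to right, is a loss of dihydrogen from a five-membered ring (a 1,4-elimination across the ring). The reactant is a dihydrofuran with an ethyl group on the ring: its five ring atoms are C7, the unlabelled ring oxygen, C6, C9 and C5, in that sequence around the ring. The oxygen is bonded to C7 and to C6, and the one ring double bond as drawn joins C5 and C9. C7 is a stereocentre in the reactant: it bears the ethyl group, H7, the ring oxygen and C5. C6 is a methylene carbon, bearing H6 and another hydrogen beside its bonds to the oxygen and to C9. C5 and C9 each bear one hydrogen, and neither of these hydrogens is labelled. One bond forms in this step, H7-H6, and it joins the hydrogen of C7 to a hydrogen of C6. Two bonds break, H7-C7 and C6-H6, and the two hydrogens leave the ring as dihydrogen. Three ring bonds change their order: C7-C5 rises to a double bond, C9-C6 rises to a double bond, and C5-C9 drops to a single bond. The two carbon-oxygen bonds of the ring and the ethyl group stand unchanged as drawn. The product ring is a furan: C7 now bears the ethyl group beyond its ring bonds, and C6 bears one hydrogen. Electronic energies in the gas phase, barriers from the reactant at its lowest located minimum; both levels on geometries from B3LYP-D3(BJ)/def2-SVP. Between B3LYP/def2-SVP and B3LYP-D3(BJ)/def2-SVP this step's barrier moves by -0.6 kcal/mol: from 50.7 kcal/mol to 50.1 kcal/mol. The 149 steps of its class computed alike show -1.5 kcal/mol in the median for that change, eight of ten between -2.1 kcal/mol and -0.9 kcal/mol: this step lies over the upper end of that span. A next step of this class computed alike: its barrier at B3LYP/def2-SVP plus the class's median, give or take 0.6 kcal/mol, is what to expect at B3LYP-D3(BJ)/def2-SVP: it held in eight of ten or more of these steps. For this step the sum did not come within the allowance: 49.2 kcal/mol, 0.9 kcal/mol from its barrier at B3LYP-D3(BJ)/def2-SVP.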